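I start with what is drawn. The azide is `CC(C)(C)[N:4]=[N+:7]=[N-:9]`, and it is the same in all four members. N4 carries the tert-butyl group. N7 sits in the middle of the chain, and N9 is the bare terminal nitrogen. Now the alkene. In the nitro member it is `[CH2:5]=[C:1](C)[N+](=O)[O-]`, in the methyl member `[CH2:5]=[C:1](C)C`, in the formyl member `[CH2:5]=[C:1](C)C=O`, and in the methoxy member `[CH2:5]=[C:1](C)OC`. I compare those four drawings. C5 is a methylene end in each, and it carries only hydrogens. C1 carries one methyl group in each. The second group on C1 is the one thing that varies.

That group sits directly on a reacting atom. It stands one bond from C1-C5 and right beside the place where N4 arrives. I write out one member in full, with its labels: `CC(C)(C)[N:4]=[N+:7]=[N-:9].C[C:1]([N+](=O)[O-])=[CH2:5]>>CC(C)(C)[N:4]1[N:7]=[N:9][CH2:5][C@@:1]1(C)[N+](=O)[O-]`. N4 bonds to C1, and N9 bonds to C5. Two bonds form. The reacting atoms form a ring of five atoms at the transition state. C1-C5 drops to a single bond, and N4-N7 drops to a single bond as well. The product of the nitro member is `CC(C)(C)[N:4]1[N:7]=[N:9][CH2:5][C@@:1]1(C)[N+](=O)[O-]`. The tert-butyl group stays on N4, and both groups of C1 stay on C1. I check the other three reactions against this one, and the same atoms connect in each.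

Next I sort the members by what is bonded to C1. The nitro group reaches C1 through a nitrogen with a formal positive charge. The formyl group reaches it through a carbon, and so does the methyl group. The methoxy group reaches it through an oxygen. There is a second way to sort them. The nitro and formyl groups each hold a double bond to oxygen as drawn. The methyl and methoxy groups hold only single bonds. I commit to that pairing for now.

What order should the barriers take? I start from the blind forecast made from these structures. The forecaster reasoned that the methoxy group would push electron density onto C5. It reasoned that the electrophilic N9 would want that carbon as its partner. It also thought that the electron-rich N4 would attack the oxygen-bearing C1. The forecaster expected that this well-matched member would have the lowest barrier.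

The nitro and formyl members came next in that reasoning. The forecaster thought that both groups would pull electron density out of the alkene and lower its empty orbital. It thought that C1 would prefer the terminal nitrogen in those two members, and it still judged that the lowered orbital would dominate over an unactivated alkene. The forecaster expected that the nitro member would sit below the formyl member, because it judged nitro the stronger acceptor. The forecaster reasoned that the methyl member would have neither a donor nor an acceptor strong enough to bias the orbital energies. It expected that this member would sit highest.

Time to look at energies. Energies are given in electronic energy at ωB97M-V/def2-TZVP//B3LYP-D3(BJ)/def2-SVP in the gas phase and a barrier is counted from the separated molecules, unless something else is named.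

The blind forecast that the barriers would rise in the order the methoxy member, the nitro member, the formyl member and the methyl member does not hold: in rising order of the barrier in electronic energy above the separated molecules at ωB97M-V/def2-TZVP//B3LYP-D3(BJ)/def2-SVP in the gas phase: the nitro member, 17.7 kcal/mol; the formyl member, 18.9 kcal/mol; the methoxy member, 21.9 kcal/mol, and the methyl member, 22.4 kcal/mol, about the same. I note the width of the series: a range of 4.7 kcal/mol between the lowest and the highest value of the barrier in electronic energy above the separated molecules at ωB97M-V/def2-TZVP//B3LYP-D3(BJ)/def2-SVP in the gas phase in the series. I set beside it a range of 5.7 kcal/mol between the lowest and the highest value of the barrier in electronic energy above the separated molecules at B3LYP-D3(BJ)/def2-SVP in the gas phase in the series.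

Now I ask about one other quantity at a time, and the energy of the whole reaction comes next. The ring of the nitro member closes with a reaction energy for the nitro member of -28.0 kcal/mol in electronic energy between the separate, relaxed molecules of the two sides at ωB97M-V/def2-TZVP//B3LYP-D3(BJ)/def2-SVP in the gas phase. For the formyl ring I read a reaction energy for the formyl member of -24.7 kcal/mol in electronic energy between the separate, relaxed molecules of the two sides at ωB97M-V/def2-TZVP//B3LYP-D3(BJ)/def2-SVP in the gas phase. Isolating the methyl case, I get a reaction energy for the methyl member of -25.7 kcal/mol in electronic energy between the separate, relaxed molecules of the two sides at ωB97M-V/def2-TZVP//B3LYP-D3(BJ)/def2-SVP in the gas phase. The last of the four is a reaction energy for the methoxy member of -25.7 kcal/mol in electronic energy between the separate, relaxed molecules of the two sides at ωB97M-V/def2-TZVP//B3LYP-D3(BJ)/def2-SVP in the gas phase.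

I move on to the saddle point itself, and I need one more convention for that: bond orders are Wiberg bond orders in the IAO basis, at B3LYP-D3(BJ)/def2-SVP. Where do the four saddle points sit on their paths? The transition state is early in all four members.

I take the two forming bonds as a pair. On average the two forming bonds stand at 39% of their change in bond order at the transition state of the nitro member, and on average the two forming bonds stand at 39% of their change in bond order at the transition state of the formyl member. On average the two forming bonds stand at 37% of their change in bond order at the transition state of the methyl member, and on average the two forming bonds stand at 36% of their change in bond order at the transition state of the methoxy member.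

Then I split each pair into its two bonds. N4-C1 has made 31% of its change in bond order at the transition state of the nitro member, and N9-C5 has made 47% of its change in bond order. I do the same for the formyl group. N4-C1 has made 31% of its change in bond order at the transition state of the formyl member, and N9-C5 has made 48% of its change in bond order. The methyl case is next. N4-C1 has made 31% of its change in bond order at the transition state of the methyl member, and N9-C5 has made 43% of its change in bond order. That leaves the oxygen-bound group. N4-C1 has made 26% of its change in bond order at the transition state of the methoxy member, and N9-C5 has made 46% of its change in bond order. At the transition state of the methoxy member, N4-C1 is less advanced than N9-C5.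

One quantity remains: how evenly the bonds change. The calculation assigns a synchronicity of 0.79 at the transition state of the nitro member and a synchronicity of 0.78 at the transition state of the formyl member. For the remaining two I find a synchronicity of 0.84 at the transition state of the methyl member and a synchronicity of 0.73 at the transition state of the methoxy member.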